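Look at the two molecules as drawn. In `CO[C:6]([CH:9]=[CH2:3])=[CH2:7]` a methoxy group sits on C6, one of the two inner carbons of the diene. C6 also carries the methylene end C7, and its other neighbour C9 carries the methylene end C3. In `C[N:4]=[O:2]` a methyl group sits on N4, and N4 is double-bonded to O2.

Which atoms can join? C3 and C7 each take one end of the nitrogen-oxygen unit, and there are two ways to do that. On the meta paths C7-N4 forms and C3-O2 forms, giving `CO[C:6]1=[CH:9][CH2:3][O:2][N:4](C)[CH2:7]1`. On the para paths C3-N4 forms and C7-O2 forms, giving `CO[C:6]1=[CH:9][CH2:3][N:4](C)[O:2][CH2:7]1`. Each product holds a ring of six atoms. The double bonds shift as well: C6-C9 rises to a double bond, and C7-C6, C9-C3 and N4-O2 each drop to a single bond. Each pairing comes in an endo and an exo form. You now have four paths: endo meta, exo meta, exo para and endo para.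

What would one expect from these structures? The forecaster reasoned that the methoxy group on C6 would push electron density onto C7. The forecaster thought that C7 would be the most nucleophilic carbon of the diene. The forecaster judged that nitrogen would be the more electrophilic end of the nitrogen-oxygen double bond. The forecaster expected that the C7-N4 bonding of the meta paths would pair those two atoms, and that the para paths would set the two polarities against each other. The forecaster argued that endo should lie below exo within each pairing, and that the choice of pairing should be the larger effect. The forecaster expected that the barriers would rise in the order endo meta, exo meta, endo para, exo para.

What follows is electronic energy at ωB97M-V/def2-TZVP on geometries from B3LYP-D3(BJ)/def2-SVP in the gas phase wherever nothing else is named, with each barrier counted from the separated molecules. The blind forecast that the barriers would rise in the order the endo meta path, the exo meta path, the endo para path and the exo para path does not hold: in rising order of the barrier in electronic energy above the separated molecules at ωB97M-V/def2-TZVP//B3LYP-D3(BJ)/def2-SVP in the gas phase: the endo meta path, 15.1 kcal/mol, and the endo para path, 15.1 kcal/mol, about the same; the exo meta path, 23.6 kcal/mol, and the exo para path, 24.3 kcal/mol, about the same.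

What do the two products come to? In rising order of the reaction energy in electronic energy between the separate, relaxed molecules of the two sides at ωB97M-V/def2-TZVP//B3LYP-D3(BJ)/def2-SVP in the gas phase: the endo meta path, -35.2 kcal/mol, and the exo meta path, -35.2 kcal/mol, and the endo para path, -34.9 kcal/mol, and the exo para path, -34.9 kcal/mol, about the same.

Now look inside the transition states. The bond orders are of Wiberg's kind, in the IAO basis, at B3LYP-D3(BJ)/def2-SVP. Begin with the endo meta path. C7-N4 has covered 49% of the way to its product bond order at the transition state of the endo meta path, and C3-O2 has covered 14% of the way to its product bond order. On average the two forming bonds stand at 31% of their change in bond order.

Move to the exo meta path, with the same two bonds forming. C7-N4 has covered 54% of the way to its product bond order at the transition state of the exo meta path, and C3-O2 has covered 29% of the way to its product bond order. On average the two forming bonds stand at 41% of their change in bond order.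

Now take the exo para path, where C3-N4 and C7-O2 form. C3-N4 has covered 52% of the way to its product bond order at the transition state of the exo para path, and C7-O2 has covered 27% of the way to its product bond order. On average the two forming bonds stand at 40% of their change in bond order.

Last comes the endo para path. C3-N4 has covered 47% of the way to its product bond order at the transition state of the endo para path, and C7-O2 has covered 14% of the way to its product bond order. On average the two forming bonds stand at 30% of their change in bond order.

How even is the pair of forming bonds on each path? In rising order of the synchronicity at the transition state: the endo para path, 0.45, and the endo meta path, 0.46, about the same; the exo para path, 0.69, and the exo meta path, 0.70, about the same. And where does each transition state stand along its path? The transition state of the endo meta path is early, and the transition state of the endo para path is early. The transition state of the exo para path is early, while the transition state of the exo meta path is central.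

Back to the energies, pair by pair. Within the meta pair, the barrier in electronic energy above the separated molecules at ωB97M-V/def2-TZVP//B3LYP-D3(BJ)/def2-SVP in the gas phase of the exo meta path lies 8.5 kcal/mol above that of the endo meta path. Across the series, the barrier in electronic energy above the separated molecules at ωB97M-V/def2-TZVP//B3LYP-D3(BJ)/def2-SVP in the gas phase of the exo para path lies 9.2 kcal/mol above that of the endo meta path. For the two endo paths, the barrier in electronic energy above the separated molecules at ωB97M-V/def2-TZVP//B3LYP-D3(BJ)/def2-SVP in the gas phase of the endo para path and that of the endo meta path lie 0.0 kcal/mol apart, which counts as about the same. The endo meta path and the endo para path lie too close to name a winner.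

Does the barrier go along with the mean share of bond-order change that the forming bonds have made at the transition state?

Among the four paths, in every pair that differs in both, the lower barrier in electronic energy above the separated molecules at ωB97M-V/def2-TZVP//B3LYP-D3(BJ)/def2-SVP in the gas phase goes with the smaller mean share of their change in bond order that the two forming bonds have made at the transition state.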